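`C[Si](C)(C)[C:9](/[CH:4]=[N:2]/C)=[N+:6]=[N-:8]`

A trimethylsilyl group sits on C9, the diazo carbon, and next to it stands C4, the imine carbon, which bears one hydrogen; the imine nitrogen N2 carries a methyl group. The diazo unit runs from C9 through N6, with its formal plus charge, to the end nitrogen N8, with its formal minus charge. Drawn with labels, the step is `C[Si](C)(C)[C:9](/[CH:4]=[N:2]/C)=[N+:6]=[N-:8]>>C[Si](C)(C)[c:9]1[cH:4][n:2](C)[n:8][n:6]1`. As drawn, from left to right, this step is a ring closure of an alpha-diazoimine to a 1,2,3-triazole. One new bond is drawn: N2-N8 forms, joining the imine nitrogen to the end nitrogen of the diazo unit. The new bond closes a five-membered ring of C9, C4, N2, N8 and N6, the 1,2,3-triazole `C[n:2]1[cH:4][c:9]([Si](C)(C)C)[n:6][n:8]1`. N2-C4 and C9-N6 drop to single bonds, and C4-C9 rises to a double bond. N2 now has three bonds, to C4, N8 and its methyl group, and the two formal charges of the diazo unit are gone. Both barriers are electronic energies in the gas phase, counted from the reactant at its lowest located minimum, on geometries from B3LYP-D3(BJ)/def2-SVP. From B3LYP-D3(BJ)/def2-SVP to B3LYP-D3(BJ)/def2-TZVP this step's barrier goes from 13.5 kcal/mol to 13.6 kcal/mol: by +0.1 kcal/mol. Of its class 80 steps are computed alike: for them that move has a median of +1.0 kcal/mol, and eight of ten lie between +0.5 kcal/mol and +1.3 kcal/mol: this step lies under the lower end of that span. Take the barrier at B3LYP-D3(BJ)/def2-SVP of a next step computed alike and add the median of its class; the barrier at B3LYP-D3(BJ)/def2-TZVP should lie within 0.5 kcal/mol of that: eight of ten or more of the counted steps lay inside. For this step the sum of 13.5 kcal/mol and the median is 14.5 kcal/mol; the barrier at B3LYP-D3(BJ)/def2-TZVP is 13.6 kcal/mol, 0.9 kcal/mol away, outside the allowance; without the median the distance is 0.1 kcal/mol; on this step the median added makes the miss larger, not smaller. The 80 steps counted include this step.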